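`CC(=O)[C:9]#[N+:2][N-:1]C.C1C[C:4](=[O:7])C1`

Exam question: how high is the barrier of this step, when one saddle point can be quoted as several correct numbers?

The ring in which the bonds change has five atoms, C9, N2, N1, C4 and O7, and the reaction as drawn is `CC(=O)[C:9]#[N+:2][N-:1]C.C1C[C:4](=[O:7])C1>>CC(=O)[C:9]1=[N:2][N:1](C)[C:4]2(CCC2)[O:7]1`. As drawn, from left to right, this step is a 1,3-dipolar cycloaddition of a nitrile imine to a carbonyl group. C9 carries the acetyl group and N1 the methyl group; C4 is the carbonyl carbon of the four-membered ring, and O7 is its oxygen. Two bonds form, C9-O7 and N1-C4. O7-C4 drops to a single bond, and C9-N2 is drawn triple on the left and double on the right. C4 ends up as a member of two rings. What is open can be put as questions. How high does the saddle point stand? Which kind of energy does that height belong to? From which starting point is it counted?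

Energies are given in electronic energy at ωB97M-V/def2-TZVP//B3LYP-D3(BJ)/def2-SVP in the gas phase, unless something else is named, and a barrier is counted from the separated molecules. Counted that way, the step has a barrier in electronic energy above the separated molecules at ωB97M-V/def2-TZVP//B3LYP-D3(BJ)/def2-SVP in the gas phase that comes to 7.4 kcal/mol. The next kind of energy brings in the zero-point term, and the step then shows a barrier in electronic energy with zero-point energy above the separated molecules at ωB97M-V/def2-TZVP//B3LYP-D3(BJ)/def2-SVP in the gas phase that comes to 8.7 kcal/mol. Enthalpy comes next, with a barrier in enthalpy above the separated molecules at ωB97M-V/def2-TZVP//B3LYP-D3(BJ)/def2-SVP in the gas phase that comes to 8.0 kcal/mol. Free energy follows, and the harmonic treatment gives a barrier in free energy (harmonic, 1 atm) above the separated molecules at ωB97M-V/def2-TZVP//B3LYP-D3(BJ)/def2-SVP in the gas phase that comes to 22.1 kcal/mol. The low modes can also be treated another way, which leaves a barrier in free energy (low modes after Grimme, 1 atm) above the separated molecules at ωB97M-V/def2-TZVP//B3LYP-D3(BJ)/def2-SVP in the gas phase that comes to 22.0 kcal/mol.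

A standard state for dissolved species is the fixed reference concentration at which the free energy of each molecule is quoted. On that footing the harmonic treatment gives a barrier in free energy (harmonic, 1 M) above the separated molecules at ωB97M-V/def2-TZVP//B3LYP-D3(BJ)/def2-SVP in the gas phase that comes to 20.3 kcal/mol. The low-mode treatment on the same footing gives a barrier in free energy (low modes after Grimme, 1 M) above the separated molecules at ωB97M-V/def2-TZVP//B3LYP-D3(BJ)/def2-SVP in the gas phase that comes to 20.1 kcal/mol.

The starting point is the other choice. Up to here the zero has been the separated molecules. The two partners also form a complex, and that minimum at the reactant end of the path is a starting point of its own. From there the step has a barrier in electronic energy above the complex of the two partners at ωB97M-V/def2-TZVP//B3LYP-D3(BJ)/def2-SVP in the gas phase that comes to 14.9 kcal/mol. In free energy the same complex gives a barrier in free energy (harmonic, 1 atm) above the complex of the two partners at ωB97M-V/def2-TZVP//B3LYP-D3(BJ)/def2-SVP in the gas phase that comes to 17.9 kcal/mol. Counted from the complex of the two partners the barrier in electronic energy at B3LYP-D3(BJ)/def2-SVP in the gas phase is 9.7 kcal/mol higher than counted from the separated molecules. Keep basis-set superposition in mind: with a double-zeta basis, partners that sit close use each other's basis functions, so the complex and the saddle point both come out a few kcal/mol too low relative to the separated molecules.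

Where does the step lead? The step ends with a reaction energy in electronic energy between the minima at the two ends of the path at B3LYP-D3(BJ)/def2-SVP in the gas phase that comes to -37.8 kcal/mol. The step shows a reaction energy in electronic energy between the minima at the two ends of the path at ωB97M-V/def2-TZVP//B3LYP-D3(BJ)/def2-SVP in the gas phase that comes to -43.8 kcal/mol.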